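The bonds to make and break come off the labelled reaction `C[c:3]1[n:2][n:8][cH:10][n:11][n:5]1.C/[CH:4]=[CH:1]/C>>C[C@@:3]12[N:2]=[N:8][C@@H:10]([N:11]=[N:5]1)[C@@H:1](C)[C@@H:4]2C`. Two new bonds have to be made, C3-C4 and C10-C1, and no bond has to break outright. The rest of the work lies in bond orders.

On the left stands the tetrazine `C[c:3]1[n:2][n:8][cH:10][n:11][n:5]1`, a six-membered ring of two carbons and four nitrogens, read round as C3, N2, N8, C10, N11, N5. C3 carries the methyl group and C10 carries a hydrogen. Two nitrogens lie between these carbons on each way round the ring. The partner is the butene `C/[CH:4]=[CH:1]/C`, drawn trans, with a double bond between C4 and C1. Each of these two carbons bears one methyl group and one hydrogen.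

Now the bookkeeping. C3-C4 forms and C10-C1 forms, which ties the two alkene carbons across the ring. C4-C1 drops to a single bond. In the ring, C3-N2, C3-N5, N8-C10 and N11-C10 each drops to a single bond, while N2-N8 and N5-N11 each rises to a double bond.

The product `C[C@@H:1]1[C@H:10]2[N:8]=[N:2][C@:3](C)([N:5]=[N:11]2)[C@H:4]1C` is a cage. C3 and C10 are its bridgeheads, linked by three two-atom bridges: N2-N8, N5-N11 and C4-C1. Each pair of bridges makes a six-membered ring with C3 and C10. All four nitrogens stay in the product in this step.

How high is the barrier on the way to this cage?

Each number in a solvent rests on single points at the gas-phase geometries, in electronic energy at B3LYP-D3(BJ)/def2-SVP, and is set against the gas phase; the barrier is counted from the complex of the two partners; up to 0.5 kcal/mol counts as about the same.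

The calculation finds a barrier of 18.0 kcal/mol in the gas phase.

In acetonitrile the conductor-like model lowers the barrier by 2.3 kcal/mol and SMD lowers it by 0.9 kcal/mol.

In toluene the conductor-like model lowers the barrier by 1.2 kcal/mol and SMD raises it by 0.9 kcal/mol.

Acetonitrile leaves the barrier 1.1 kcal/mol below where toluene leaves it, both in the conductor-like model.

By charge is meant the IAO charge.

The labelled atoms are the ring atoms C3, N2, N8, C10, N11 and N5 of the tetrazine and C4 and C1 of the butene; at them C3-C4 and C10-C1 form, C4-C1 and the four ring carbon-nitrogen bonds go to single bonds, and N2-N8 and N5-N11 go to double bonds.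

At the transition state the labelled atoms bear 0.12 e less charge, signs aside, than at the reactant end of the path.

Take 100 steps computed alike whose labelled atoms bear over 0.10 e less charge, signs aside, at the transition state: acetonitrile in the conductor-like model lowers the barrier in 31 of them, leaves it about the same in 35 and raises it in 34; this step is among the 31 with the lower barrier; in SMD acetonitrile lowers this step's barrier.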